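The reactant end of the path, before any bond has started to change, holds two molecules with no bond between them. The step is drawn as `CC(C)/[CH:7]=[S+:3]/[O-:1].CC(=O)OC[C:6]#[C:8]C>>CC(=O)OC[C:6]1=[C:8](C)[C@H:7](C(C)C)[S:3][O:1]1`. As drawn, from left to right, this step is a 1,3-dipolar cycloaddition of a sulfine (a thiocarbonyl oxide) to an alkyne. The sulfine is `CC(C)/[CH:7]=[S+:3]/[O-:1]`. Its reacting chain of three atoms runs from C7 through S3 to O1. C7 has a double bond to S3 and carries one hydrogen and an isopropyl group. S3 bears a formal positive charge. O1 is bonded to S3 alone and bears a formal negative charge. The alkyne is `CC(=O)OC[C:6]#[C:8]C`. Its triple bond joins C6 and C8, and neither carbon carries a hydrogen. C8 carries a methyl group. C6 carries a methylene group, and the oxygen on that methylene group belongs to an acetate ester. The two ends of the triple bond therefore differ: one has a methyl group, and the other has the ester-bearing methylene group.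

Two bonds form in this step. C7-C8 joins the isopropyl-bearing carbon of the sulfine to the methyl-bearing carbon of the alkyne. O1-C6 joins the oxygen of the sulfine to the alkyne carbon that holds the methylene group. As drawn, no bond breaks. C7-S3 drops to a single bond. C8-C6 is a triple bond in the alkyne and stands as a double bond in the product, `CC(=O)OC[C:6]1=[C:8](C)[C@H:7](C(C)C)[S:3][O:1]1`. The formal charges on S3 and O1 are absent from that structure. Its ring has five atoms, and they run O1, S3, C7, C8, C6 and back to O1. In the product, C7 is a stereocentre that bears the hydrogen, the isopropyl group, S3 and C8. C8 keeps its methyl group on the ring double bond. C6 keeps its methylene group and now also holds O1. The acetate ester is drawn alike on both sides of the reaction.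

A bond's progress is the share made of its change in Wiberg bond order from end to end of the path; the energies, electronic, in the gas phase, at B3LYP-D3(BJ)/def2-SVP, count from the complex of the two partners. This step's barrier is 17.4 kcal/mol and its reaction energy -59.5 kcal/mol. The saddle point has C7-C8 at 2.23 Å (bond order 0.34) and O1-C6 at 2.19 Å (bond order 0.26). The 405 steps of its class, computed alike, have a median of 30% for how far the two forming bonds have come at the saddle point, and eight of ten lie between 28% and 31%; here it is 29% on the mean: this step lies at the lower edge of that span, within a point of its end. Halved at the median of their reaction energies, -57.5 kcal/mol, these steps show a median of 29% at the saddle points of the more downhill half and of 30% in the other half: within a point of each other: in this class the two halves do not part; this step is of the more downhill half. Three classes computed alike, in the order of their median reaction energies, each with that median and with the median of how far the bonds have come at its saddle points: this step's class, 405 steps: -57.5 kcal/mol, 30%; a [2+2] cycloaddition of a ketene with a carbonyl compound to a beta-lactone, 342 steps: -30.7 kcal/mol, 34%; a [1,7]-sigmatropic hydrogen shift, 67 steps: -3.7 kcal/mol, 49%. On a next step of this step's class allow for 2 points to either side of the class's median: eight of ten or more of its steps lie within that. Oxidised sulfur needs a larger basis than def2-SVP. On the same geometries the more reliable ωB97M-V/def2-TZVP gives this step a barrier of 25.1 kcal/mol and a reaction energy of -49.8 kcal/mol. At ωB97M-V/def2-TZVP the median reaction energy for this step's class would be about -50 kcal/mol in place of -57.5 kcal/mol.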